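Which groups sit on the reacting atoms? The drawing has to answer that before anything else: `C[C:4]1=[N+:5]([O-:9])CCC1.C/[CH:3]=[CH:6]\CC#N>>C[C@:4]12CCC[N:5]1[O:9][C@H:3](C)[C@@H:6]2CC#N`. C4 carries a methyl group and stands in a five-membered ring with N5, which bears O9. N5 has a formal positive charge and O9 a formal negative one. The alkene is cis. C3 carries a methyl group, and C6 carries a cyanomethyl group. C4-C6 and O9-C3 form, while C4-N5 and C6-C3 each drop to a single bond.

The step drawn here, read from left to right, is a 1,3-dipolar cycloaddition of a nitrone to an alkene.

From the structures one would expect a plain alkene, with its cyano group insulated by a saturated carbon. The forecaster reasoned that substitution at both alkene ends would push the barrier up. It thought the new quaternary centre at C4 would add further to the barrier. The forecaster argued that new single bonds in place of two pi bonds and the quenched charge separation of the nitrone should make the step exothermic. It expected the cis geometry and the new quaternary centre to trim that gain.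

How high is the saddle point? A barrier needs a convention before it means anything. Unless something else is named, an energy here is an electronic energy at ωB97M-V/def2-TZVP on geometries from B3LYP-D3(BJ)/def2-SVP in the gas phase and a barrier is counted from the separated molecules. The calculation finds a barrier that comes to 12.9 kcal/mol above the separated molecules, in electronic energy at ωB97M-V/def2-TZVP//B3LYP-D3(BJ)/def2-SVP in the gas phase. The blind forecast of 18.0 kcal/mol for the barrier in electronic energy above the separated molecules at ωB97M-V/def2-TZVP//B3LYP-D3(BJ)/def2-SVP in the gas phase proved 5.1 kcal/mol too high.

Is that the number to trust for every purpose? Each kind of energy has to be asked in turn. Zero-point energy brings a barrier that comes to 14.6 kcal/mol above the separated molecules, in electronic energy with zero-point energy at ωB97M-V/def2-TZVP//B3LYP-D3(BJ)/def2-SVP in the gas phase. Enthalpy gives a barrier that comes to 13.7 kcal/mol above the separated molecules, in enthalpy at ωB97M-V/def2-TZVP//B3LYP-D3(BJ)/def2-SVP in the gas phase. Free energy gives a barrier that comes to 29.2 kcal/mol above the separated molecules, in free energy (harmonic, 1 atm) at ωB97M-V/def2-TZVP//B3LYP-D3(BJ)/def2-SVP in the gas phase. What of the low modes? Their treatment gives a barrier that comes to 29.1 kcal/mol above the separated molecules, in free energy (low modes after Grimme, 1 atm) at ωB97M-V/def2-TZVP//B3LYP-D3(BJ)/def2-SVP in the gas phase.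

The standard state of a free energy for dissolved species is the fixed reference concentration at which each of them is counted. Moved to that reference, the harmonic free energy gives a barrier that comes to 27.3 kcal/mol above the separated molecules, in free energy (harmonic, 1 M) at ωB97M-V/def2-TZVP//B3LYP-D3(BJ)/def2-SVP in the gas phase. The low-mode treatment on that reference gives a barrier that comes to 27.2 kcal/mol above the separated molecules, in free energy (low modes after Grimme, 1 M) at ωB97M-V/def2-TZVP//B3LYP-D3(BJ)/def2-SVP in the gas phase.

What happens when the method is changed? Level after level on the same structures (the saddle point and the minima on both sides, from B3LYP-D3(BJ)/def2-SVP), the barrier in electronic energy above the separated molecules in the gas phase reads 8.2 kcal/mol at B3LYP-D3(BJ)/def2-SVP, 13.3 kcal/mol at ωB97X-D/6-311+G(d,p), 10.0 kcal/mol at ωB97X-D/def2-SVP and 12.9 kcal/mol at ωB97M-V/def2-TZVP. How far does each step away from the geometry's own level reach? Set against B3LYP-D3(BJ)/def2-SVP, ωB97X-D/def2-SVP//B3LYP-D3(BJ)/def2-SVP raises the barrier, counted from the separated molecules, by 1.8 kcal/mol; both barriers are in electronic energy in the gas phase. With the diffuse basis, set against B3LYP-D3(BJ)/def2-SVP, ωB97X-D/6-311+G(d,p)//B3LYP-D3(BJ)/def2-SVP raises the barrier, counted from the separated molecules, by 5.1 kcal/mol; both barriers are in electronic energy in the gas phase.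

And a surrounding medium? In the calculation, going from the gas phase to a conductor-like polarizable continuum model of toluene at B3LYP-D3(BJ)/def2-SVP, in electronic energy, raises the barrier, counted from the separated molecules, by 2.7 kcal/mol. On the second model, going from the gas phase to the SMD (solvation model based on density) continuum model of toluene at B3LYP-D3(BJ)/def2-SVP, in electronic energy, raises the barrier, counted from the separated molecules, by 3.9 kcal/mol. For the other medium, going from the gas phase to a conductor-like polarizable continuum model of acetonitrile at B3LYP-D3(BJ)/def2-SVP, in electronic energy, raises the barrier, counted from the separated molecules, by 5.1 kcal/mol. Then, on its second model, going from the gas phase to the SMD (solvation model based on density) continuum model of acetonitrile at B3LYP-D3(BJ)/def2-SVP, in electronic energy, raises the barrier, counted from the separated molecules, by 5.2 kcal/mol.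

Where does the step lead? The path has a reaction energy of -20.6 kcal/mol between the minima at the two ends of the path, in electronic energy at ωB97M-V/def2-TZVP//B3LYP-D3(BJ)/def2-SVP in the gas phase. The geometry's own level gives a reaction energy of -12.9 kcal/mol between the minima at the two ends of the path, in electronic energy at B3LYP-D3(BJ)/def2-SVP in the gas phase. The separate molecules show a reaction energy of -30.4 kcal/mol between the separate, relaxed molecules of the two sides, in electronic energy at ωB97M-V/def2-TZVP//B3LYP-D3(BJ)/def2-SVP in the gas phase. The blind forecast of -21.0 kcal/mol for the reaction energy in electronic energy between the separate, relaxed molecules of the two sides at ωB97M-V/def2-TZVP//B3LYP-D3(BJ)/def2-SVP in the gas phase proved 9.4 kcal/mol too high.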